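The 4-bromophenyl member: `C[C:2]1(C)[CH:6]=[C:9](c2ccc(Br)cc2)[CH:5]=[CH:8][S:7]1>>C[C:2](C)=[CH:6]/[C:9](c1ccc(Br)cc1)=[CH:5]\[CH:8]=[S:7]`

The 4-nitrophenyl member: `C[C:2]1(C)[CH:6]=[C:9](c2ccc([N+](=O)[O-])cc2)[CH:5]=[CH:8][S:7]1>>C[C:2](C)=[CH:6]/[C:9](c1ccc([N+](=O)[O-])cc1)=[CH:5]\[CH:8]=[S:7]`

The two reactions drawn here belong to one class: read from left to right, each is a six-electron ring opening of a 2H-thiopyran, in which the bond from sulfur to the saturated ring carbon breaks, to an open-chain thiocarbonyl compound with a cis middle double bond.

Same in both: a ring of six atoms, S7, C2, C6, C9, C5 and C8, with sulfur as the one heteroatom. C2 is the saturated ring carbon and carries two methyl groups, while C6, C5 and C8 each carry one hydrogen. The ring holds two double bonds, C6-C9 and C5-C8, linked through the single bond C9-C5.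

One bond breaks, S7-C2, and that opens the ring. The remaining changes are a shift of double bonds along the chain. S7-C8 rises to a double bond, C2-C6 rises to a double bond, and C9-C5 rises to a double bond. C6-C9 drops to a single bond, and C5-C8 drops to a single bond.

The changed group sits on C9: a 4-bromophenyl group in the 4-bromophenyl member, a 4-nitrophenyl group in the 4-nitrophenyl member. C9 is itself a reacting atom, trading its double bond to C6 for one to C5, and it stays attached to the phenyl ring throughout. The bromine or the nitro group stands at the para position of that phenyl ring, opposite the link to C9. Along the ring, C9 lies two bonds from C2 and three from S7, the two ends of the breaking bond.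

Each product is an open chain, with C2 and its two methyl groups at one end, the thiocarbonyl sulfur S7 at the other, and the substituted phenyl ring still on C9.

The kind of energy and the medium stay the same throughout: electronic energy, in the gas phase; the geometries come from B3LYP-D3(BJ)/def2-SVP for both levels; gaps of 1.0 kcal/mol or less are left uncalled; the two barriers have one kind of zero: the reactant at its lowest located minimum.

The barriers at M06-2X/def2-TZVP are 30.5 kcal/mol for the 4-bromophenyl member and 29.0 kcal/mol for the 4-nitrophenyl member, a gap of 1.5 kcal/mol with the 4-nitrophenyl member as the lower.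

The 4-bromophenyl member's barrier stands at 32.0 kcal/mol and the 4-nitrophenyl member's at 30.3 kcal/mol at ωB97M-V/def2-TZVP; between the two lies a gap of 1.7 kcal/mol, the 4-nitrophenyl member being the lower.

The barriers move by +1.5 kcal/mol for the 4-bromophenyl member and by +1.3 kcal/mol for the 4-nitrophenyl member between M06-2X/def2-TZVP and ωB97M-V/def2-TZVP; the gap, the 4-nitrophenyl member's barrier less the 4-bromophenyl member's, goes from -1.5 kcal/mol to -1.7 kcal/mol: a move of 0.2 kcal/mol.

Across 263 counted pairs of 242 reactions in this class, a barrier's move has a median size of 1.2 kcal/mol, a gap's move one of 0.2 kcal/mol, and eight of ten gaps move by no more than 0.4 kcal/mol; of the 154 pairs whose gap is called at M06-2X/def2-TZVP, the order is kept at ωB97M-V/def2-TZVP by 148, turned round by none and too close to call for 6; the count holds this pair too.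

If a further pair of this class is in question, take the gap at M06-2X/def2-TZVP as the estimate of the gap at ωB97M-V/def2-TZVP, usually to within 0.4 kcal/mol; against a gap's 0.2 kcal/mol, a barrier's own median move is 1.2 kcal/mol: twice as much or more; what is counted is how the change of level carries through a pair, not the error of either level.

With 0.2 kcal/mol, the move of this pair's gap lies within the 0.4 kcal/mol that eight of ten keep; the order of the two holds, with the 4-nitrophenyl member the lower at M06-2X/def2-TZVP as at ωB97M-V/def2-TZVP.

How often such an estimate holds was counted on some computed cases of the class; for further cases it may hold less often.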